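`C[O:9][C@@H:8]1[C@@H]2CC[C@@H:7]21`

Student: How high is the barrier of this step, and by how much does the number differ from one level of theory to another?

Let us begin with the bonds. C8-H8 breaks and C8-C7 breaks, while C7-H8 forms. That is what the drawn structures demand when `C[O:9][C@@H:8]1[C@@H]2CC[C@@H:7]21` turns into `C[O+:9]=[C-:8]C1CC[CH2:7]1`. In the reactant, C8 carries the methoxy oxygen O9 and the hydrogen H8, and it is a member of a three-membered ring fused to a four-membered ring. C7 is one of the two carbons that both rings share. In the product the three-membered ring is gone: a plain cyclobutane ring remains, C8 hangs outside it on the other shared carbon, and the former H8 now sits on C7. O9-C8 gains double-bond character, drawn with a positive formal charge on O9 and a negative one on C8. At the saddle point C8, C7 and H8 form a ring of three reacting atoms, and O9 stands outside that ring.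

So one hydrogen passes from C8 to its neighbour C7 while the bond between these two carbons opens. The structures tell us what happens; they leave the heights open. How high is the saddle point above the reactant? What does each of the other levels give for it? How much does the product end cost?

A convention has to come before any energy: the level is B3LYP-D3(BJ)/def2-SVP in the gas phase and the energies are given in electronic energy, unless something else is named; a barrier is counted from the minimum at the reactant end of the path. The saddle point and the minima on both sides of it were optimised there, and each other level is a single point on those structures.

For the barrier, keeping the structures of the saddle point and of the minima on both sides as B3LYP-D3(BJ)/def2-SVP gave them, the barrier in electronic energy above the minimum at the reactant end of the path in the gas phase is 58.9 kcal/mol at B3LYP-D3(BJ)/def2-SVP, 58.7 kcal/mol at B3LYP/def2-SVP, 61.3 kcal/mol at M06-2X/def2-TZVP and 59.2 kcal/mol at ωB97M-V/def2-TZVP.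

Now the product end of the path. The geometry's own level yields a reaction energy of 32.3 kcal/mol in electronic energy between the minima at the two ends of the path at B3LYP-D3(BJ)/def2-SVP in the gas phase. Next comes a reaction energy of 31.9 kcal/mol in electronic energy between the minima at the two ends of the path at B3LYP/def2-SVP//B3LYP-D3(BJ)/def2-SVP in the gas phase. Then we have a reaction energy of 35.1 kcal/mol in electronic energy between the minima at the two ends of the path at M06-2X/def2-TZVP//B3LYP-D3(BJ)/def2-SVP in the gas phase. The remaining level gives a reaction energy of 31.3 kcal/mol in electronic energy between the minima at the two ends of the path at ωB97M-V/def2-TZVP//B3LYP-D3(BJ)/def2-SVP in the gas phase.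

What is left are the shifts of the barrier against the geometry's own level, taken in the same order. As for the dispersion term, at B3LYP-D3(BJ)/def2-SVP, in electronic energy, the D3(BJ) dispersion term moves the barrier, counted from the minimum at the reactant end of the path, by 0.1 kcal/mol, which counts as about the same. For the next level, in electronic energy in the gas phase, the change from B3LYP-D3(BJ)/def2-SVP to M06-2X/def2-TZVP//B3LYP-D3(BJ)/def2-SVP raises the barrier, counted from the minimum at the reactant end of the path, by 2.4 kcal/mol. Finally, in electronic energy in the gas phase, the change from B3LYP-D3(BJ)/def2-SVP to ωB97M-V/def2-TZVP//B3LYP-D3(BJ)/def2-SVP moves the barrier, counted from the minimum at the reactant end of the path, by 0.3 kcal/mol, which counts as about the same.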